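The bonds to make and break stand in `C[N+:3](C)([O-:2])[CH2:6][C:1]#[C:4]c1ccc(Cl)cc1>>C[N:3](C)[O:2][C:4](c1ccc(Cl)cc1)=[C:1]=[CH2:6]`: C4-O2 forms and C6-N3 breaks. The step drawn here, read from left to right, is a [2,3] shift of propargylamine N-oxides to O-allenyl hydroxylamines. The starting material is an amine oxide. Its N3 carries two methyl groups, the methylene carbon C6 and O2, with a formal positive charge on N3 and a formal negative charge on O2. C6 is joined to C1, and C1 and C4 are the two carbons of the alkyne. C4 bears a benzene ring, and that ring has a chlorine atom para to C4. The product carries no formal charges. In the carbon chain, C1-C6 rises to a double bond and C4-C1 drops to a double bond. That chain is now an allene, with C1 as its middle carbon and C6 as a methylene end. Its other end, C4, holds the chlorinated ring and O2. O2 links C4 to N3, which is a neutral amine nitrogen in the product. Barriers are heights above the reactant at its lowest located minimum; the structures are the gas-phase ones throughout, and a solvent model is laid on them in single-point calculations; the level is B3LYP-D3(BJ)/def2-SVP throughout, and the kind of energy is electronic. The barrier of this step is 16.9 kcal/mol in a conductor-like polarizable continuum model of acetonitrile, 15.3 kcal/mol in the SMD (solvation model based on density) continuum model of acetonitrile, and the shift is -1.6 kcal/mol. Among the steps counted for the class, 36 in all, the shifts centre on a median of -1.1 kcal/mol, with eight of ten inside -1.7 kcal/mol to -0.8 kcal/mol; this step, itself counted, lies within that span. With a further step of the class in view, the class's rule gives that step's barrier in the SMD model of acetonitrile as the one in the conductor-like model of acetonitrile less 1.1 kcal/mol; the margin that goes with the estimate is 0.6 kcal/mol (so far does the span reach from its median); no error of a continuum model is in that margin, only the spread of the shift; more than half of the median shift is margin here (0.6 kcal/mol of 1.1 kcal/mol): the direction carries to a further step, the size much less so. For the step at hand, 16.9 kcal/mol less 1.1 kcal/mol gives 15.8 kcal/mol; in the SMD model of acetonitrile the calculation finds 15.3 kcal/mol, so that 0.5 kcal/mol lies between the two, inside the margin; with nothing taken off the gap would be 1.6 kcal/mol. On the same geometries the more reliable ωB97M-V/def2-TZVP puts this step's gas-phase barrier 9.7 kcal/mol higher than B3LYP-D3(BJ)/def2-SVP does.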